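In `[CH:3]#[N+:6][CH2-:9].COc1ccc(C[C:7]#[CH:1])cc1>>COc1ccc(C[C:7]2=[CH:1][CH:3]=[N:6][CH2:9]2)cc1` the bonds C3-C1 and C9-C7 have to be made, each joining a carbon of one molecule to a carbon of the other. No bond has to be broken outright: each atom keeps every neighbour it has in the reactants. The step drawn here, read from left to right, is a 1,3-dipolar cycloaddition of a nitrile ylide to an alkyne. The ylide `[CH:3]#[N+:6][CH2-:9]` is a chain of three heavy atoms: C3, N6 and C9. C3 carries one hydrogen and is joined to N6 by a triple bond. N6 stands in the middle of the chain, bears a formal positive charge and carries no hydrogen. C9 is a methylene carbon with a formal negative charge, singly bonded to N6. The two ends of the chain, C3 and C9, are the atoms of the ylide that take on new neighbours. The alkyne `COc1ccc(C[C:7]#[CH:1])cc1` is terminal: C1 carries one hydrogen, and C1-C7 is the triple bond. C7 carries a methylene group that links it to a benzene ring, and that ring has a methoxy group para to the methylene link. The pairing as drawn puts the terminal carbon C1 on C3, the ylide carbon with one hydrogen, and the substituted carbon C7 on C9, the methylene carbon. The product `COc1ccc(C[C:7]2=[CH:1][CH:3]=[N:6][CH2:9]2)cc1` holds a new five-membered ring of four carbons and one nitrogen. In it C1-C7 is a double bond, with the hydrogen still on C1 and the methylene link still on C7. C3 keeps its hydrogen and has a double bond to N6. Both formal charges are gone, and C9 is a ring methylene between N6 and C7. Electronic energies in the gas phase, barriers from the separated molecules; both levels on geometries from B3LYP-D3(BJ)/def2-SVP. Between B3LYP-D3(BJ)/def2-SVP and B3LYP-D3(BJ)/def2-TZVP this step's barrier moves by +1.6 kcal/mol: from 6.3 kcal/mol to 7.9 kcal/mol. Over 31 steps of the class, computed alike, that change has a median of +1.6 kcal/mol; its middle eight tenths run from +1.5 kcal/mol to +2.2 kcal/mol: this step lies inside that span. The barrier at B3LYP-D3(BJ)/def2-SVP with the class's median added came within 0.6 kcal/mol of the barrier at B3LYP-D3(BJ)/def2-TZVP in eight of ten or more of these steps: allow for as much on a next step of the class. On this step itself 6.3 kcal/mol with the median added gives 7.9 kcal/mol, 0.0 kcal/mol from the 7.9 kcal/mol at B3LYP-D3(BJ)/def2-TZVP: within that allowance; taken as it is, the barrier at B3LYP-D3(BJ)/def2-SVP misses that at B3LYP-D3(BJ)/def2-TZVP by 1.6 kcal/mol; this step is itself among the 31 steps counted.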